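`N#C[C:4]([CH:7]=[CH2:2])=[CH2:5].O=[N+]([O-])[CH:3]=[CH2:6]>>N#C[C:4]1=[CH:7][CH2:2][C@@H:3]([N+](=O)[O-])[CH2:6][CH2:5]1`

`C[C:4]([CH:7]=[CH2:2])=[CH2:5].O=[N+]([O-])[CH:3]=[CH2:6]>>C[C:4]1=[CH:7][CH2:2][C@H:3]([N+](=O)[O-])[CH2:6][CH2:5]1`

The two reactions drawn here belong to one class: read from left to right, each is a Diels-Alder reaction.

The single change between the two structures is the group on C4: the cyano member carries a cyano group there, the methyl member a methyl group. Each diene is a butadiene, a four-carbon chain running C2, C7, C4, C5, with double bonds at C2-C7 and C4-C5. The partner in both reactions is nitroethene, whose double bond C3-C6 has the nitro group on C3 and a bare methylene end at C6. In both members, two new bonds form: C2-C3 and C5-C6. No bond breaks outright. C2-C7 drops to a single bond, C4-C5 drops to a single bond, C3-C6 drops to a single bond, and C7-C4 rises to a double bond. The varied group thus sits on an inner carbon of the diene. C4 takes part in neither new bond, and it stands directly next to C5, which does form one. Each product is a six-membered carbon ring with one double bond, C4-C7. The varied group stays on C4, and the nitro group stays on C3, which is joined to C4 through C2 and C7 on one side of the ring. The cyano member gives a nitrocyclohexene carbonitrile, the methyl member a methyl nitrocyclohexene.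

Both levels are asked on one set of geometries, optimised at B3LYP-D3(BJ)/def2-SVP; the kind of energy and the medium stay the same throughout: electronic energy, in the gas phase; a gap is called only where it is larger than 1.0 kcal/mol; either member's barrier starts from the separated molecules. At B3LYP-D3(BJ)/def2-SVP one finds a barrier of 8.4 kcal/mol for the cyano member and of 6.9 kcal/mol for the methyl member, a gap of 1.5 kcal/mol with the methyl member as the lower. At ωB97M-V/def2-TZVP the barrier is 16.1 kcal/mol for the cyano member and 14.5 kcal/mol for the methyl member; the gap is 1.6 kcal/mol, and the lower barrier is the methyl member's. The cyano member's barrier moves by +7.7 kcal/mol from B3LYP-D3(BJ)/def2-SVP to ωB97M-V/def2-TZVP, the methyl member's by +7.6 kcal/mol; the gap between the two, counted as the methyl member's barrier less the cyano member's, changes from -1.5 kcal/mol to -1.6 kcal/mol, by 0.1 kcal/mol. Among 3,504 counted pairs that 3,747 reactions of the class form, 6.8 kcal/mol is the median size of a barrier's move and 0.4 kcal/mol that of a gap's; eight of ten gaps move by 0.8 kcal/mol or less; where the gap is called at B3LYP-D3(BJ)/def2-SVP, in 2,050 pairs, the order holds at ωB97M-V/def2-TZVP in 1,708, turns in 3 and is too close to call in 339; this pair is one of those counted. When a further pair of the class is taken up, the gap at B3LYP-D3(BJ)/def2-SVP carries over to ωB97M-V/def2-TZVP as it is, within 0.8 kcal/mol in eight cases of ten; a single barrier is another matter: its median move, 6.8 kcal/mol, is at least twice the gap's, 0.4 kcal/mol; these numbers are on the change of level alone, not on how true either level is. This pair's own move of the gap, 0.1 kcal/mol, lies within the 0.8 kcal/mol of eight in ten; the order of the two holds, with the methyl member the lower at B3LYP-D3(BJ)/def2-SVP as at ωB97M-V/def2-TZVP.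

How often such an estimate holds was counted on some computed cases of the class; for further cases it may hold less often.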